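A: Begin with what the forecaster could see: the ring `C[C:4]1=[N:7][NH:1][CH:8](C)[CH:6]1C`, the open chain `C[C:4](/[N:7]=[NH+:1]\[CH-:8]C)=[CH:6]/C`, the list of bonds that change, and the method. It saw no energy, no length and no bond order from the calculation.

B: What do the drawings alone say?

A: The reactant is a ring of five atoms: C4, N7, N1, C8 and C6. C8-C6 breaks, and the ring opens into a chain. In the drawn product C8 carries a formal negative charge and N1 a formal positive one. C6-C4 and N7-N1 rise to double bonds, and C4-N7 drops to a single bond. Methyl groups sit on C4, C6 and C8.

B: And how did the reasoning toward a barrier go?

A: The forecaster reasoned that a carbon-carbon single bond is given up and that a charge-separated chain is all that comes back. It thought that delocalisation over the carbon-nitrogen-nitrogen array and conjugation with the new alkene would repay only part of that cost. The forecaster judged that the three methyl groups would help only slightly. It therefore expected a costly climb, above what ordinary pericyclic steps would need.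

B: And the position of the saddle point?

A: The forecaster argued that a step so costly in energy should have a product-like transition state. The ring would have to be largely open before the energy stops climbing. It expected C8-C6 to be stretched well beyond a single bond there.

B: Then the geometry. How long is that bond along the path?

A: The calculation gives C8-C6 measuring 1.55 Å at the reactant end of the path and C8-C6 measuring 2.54 Å at the transition state.

B: What do the electrons say? Conventions, please.

A: Here charges are IAO charges and bond orders are Wiberg bond orders in the IAO basis, at B3LYP-D3(BJ)/def2-SVP. The saddle point shows a C8-C6 bond order of 0.38 at the transition state, and C8-C6 has covered 65% of the way to its product bond order. Around the ring the calculation gives a C8-N1 bond order of 1.33, a C6-C4 bond order of 1.40 and a C4-N7 bond order of 1.47.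

B: Does charge gather on the two carbons that part?

A: The calculation puts 0.00 e on C8 at the reactant end of the path and -0.12 e on C6. At the saddle point it finds -0.09 e on C8 at the transition state and -0.25 e on C6.

B: Is there any intermediate?

A: As for the course, the path has a single stage.

B: Now the energies. Counted how?

A: For what comes next, barriers are counted from the minimum at the reactant end of the path; unless something else is named they are given in electronic energy, in the gas phase, at M06-2X/def2-TZVP//B3LYP-D3(BJ)/def2-SVP. The calculation gives a barrier of 61.3 kcal/mol in electronic energy above the minimum at the reactant end of the path at M06-2X/def2-TZVP//B3LYP-D3(BJ)/def2-SVP in the gas phase. For the opening as a whole it gives a reaction energy of 42.6 kcal/mol in electronic energy between the minima at the two ends of the path at M06-2X/def2-TZVP//B3LYP-D3(BJ)/def2-SVP in the gas phase.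

B: Does the choice of functional matter?

A: Across the methods, the same saddle point gives a barrier in electronic energy above the minimum at the reactant end of the path in the gas phase of 55.6 kcal/mol at B3LYP-D3(BJ)/def2-SVP, 63.6 kcal/mol at ωB97M-V/def2-TZVP and 61.3 kcal/mol at M06-2X/def2-TZVP.

B: Then item by item. The position of the saddle point?

A: On the position: the blind forecast that the transition state would be late holds: the transition state is late.

B: The breaking bond?

A: On the length: the blind forecast of 2.20 Å for C8-C6 at the transition state came out 0.34 Å too short.

B: And the height?

A: On the barrier: the blind forecast of 45.0 kcal/mol for the barrier in electronic energy above the minimum at the reactant end of the path at M06-2X/def2-TZVP//B3LYP-D3(BJ)/def2-SVP in the gas phase came out 16.3 kcal/mol too low.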